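The starting structure, `N#C[C@@H]1C(=O)C=C1Br`, is a four-membered ring with a carbonyl group in it. Its labelled form, `N#C[C@@H:2]1[C:9](=O)[CH:8]=[C:1]1Br`, shows what is bonded to what. C9 carries the carbonyl oxygen, and C2, bonded to C9, bears the cyano group and a hydrogen. C2 is also bonded to C1, which bears the bromine and shares a double bond with C8. C8 bears a hydrogen and is bonded to C9.

Which bonds change? The ring has to open, and the same bonds change on both paths. C9-C2 breaks. C9-C8 rises to a double bond, which leaves a ketene end with its oxygen on C9. C1-C2 rises to a double bond, and C8-C1 drops to a single bond.

What then separates the two paths? The difference lies in the alkene at C1-C2: `N#C/C=C(\Br)C=C=O` on the Z-alkene path and `N#C/C=C(/Br)C=C=O` on the E-alkene path. Written with labels, the Z-alkene path is `N#C[C@@H:2]1[C:9](=O)[CH:8]=[C:1]1Br>>N#C/[CH:2]=[C:1](\Br)[CH:8]=[C:9]=O` and the E-alkene path is `N#C[C@@H:2]1[C:9](=O)[CH:8]=[C:1]1Br>>N#C/[CH:2]=[C:1](/Br)[CH:8]=[C:9]=O`.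

What should one expect from the structures alone? The forecaster reasoned that C2 would rotate during the ring opening. It reasoned that the cyano group would turn inward on the E-alkene path and the hydrogen on the Z-alkene path. The forecaster thought that an inward cyano group could accept electron density from the stretching C9-C2 bond. A hydrogen would have nothing to offer either way. The forecaster judged that a slender cyano group would meet only a slight cost on the inward side. The forecaster expected that the carbonyl would already draw on the breaking bond and damp this effect. The forecaster expected that the E-alkene path would have the lower barrier, by a gap that this damping would hold down.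

The level is ωB97M-V/def2-TZVP//B3LYP-D3(BJ)/def2-SVP in the gas phase and the energies are given in electronic energy, unless something else is named; a barrier is counted from the reactant at its lowest located minimum. On the order of the two barriers, the blind forecast that the E-alkene path would have the lower barrier does not hold: the barrier in electronic energy above the reactant at its lowest located minimum at ωB97M-V/def2-TZVP//B3LYP-D3(BJ)/def2-SVP in the gas phase on the E-alkene path, 22.7 kcal/mol, is higher than that on the Z-alkene path, 20.5 kcal/mol. The blind forecast of 1.5 kcal/mol for the gap by which the E-alkene path would lie below the other, both barriers taken in electronic energy above the reactant at its lowest located minimum at ωB97M-V/def2-TZVP//B3LYP-D3(BJ)/def2-SVP in the gas phase, came out 3.7 kcal/mol too large.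

How do the two paths stand beside each other? The Z-alkene path is favoured over the E-alkene path, of the paths computed. Set side by side in the calculation, the barrier in electronic energy above the reactant at its lowest located minimum at ωB97M-V/def2-TZVP//B3LYP-D3(BJ)/def2-SVP in the gas phase of the Z-alkene path lies 2.2 kcal/mol below that of the E-alkene path.

How far has the breaking bond gone at each transition state? Bond orders are Wiberg bond orders in the IAO basis, at B3LYP-D3(BJ)/def2-SVP. In these terms, the share of its change in bond order that C9-C2 has made at the E-alkene transition state, 61%, and that at the Z-alkene transition state, 58%, are about the same.

And the position of each transition state along its path? In the calculation, the E-alkene transition state is late, and the Z-alkene transition state is central.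

What of the two products themselves? The reaction energy in electronic energy between the separate, relaxed molecules of the two sides at ωB97M-V/def2-TZVP//B3LYP-D3(BJ)/def2-SVP in the gas phase on the E-alkene path, -8.4 kcal/mol, is lower than that on the Z-alkene path, -6.8 kcal/mol.

The two transition states carry one further pair of barriers. The barrier in electronic energy above the reactant at its lowest located minimum at B3LYP-D3(BJ)/def2-SVP in the gas phase on the E-alkene path, 19.2 kcal/mol, is higher than that on the Z-alkene path, 16.1 kcal/mol.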